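Let us put the shared part on the board. We have one diene and one aldehyde, drawn with their labels: `CS(=O)(=O)/[CH:2]=[CH:6]/[CH:4]=[CH2:1]` and `FC[CH:9]=[O:3]`. The methylsulfonyl group stands on C2, C1 is the methylene end of the diene, and the fluoromethyl group stands on C9. Whichever way the two molecules meet, C1 and C2 each take a new bond, one to C9 and one to O3, and a ring of six atoms closes with O3 in it. On the drawing, C6-C4 rises to a double bond. C2-C6 drops to a single bond, as do C4-C1 and C9-O3. Written out for one of the ways, the reaction is `CS(=O)(=O)/[CH:2]=[CH:6]/[CH:4]=[CH2:1].FC[CH:9]=[O:3]>>CS(=O)(=O)[C@H:2]1[CH:6]=[CH:4][CH2:1][O:3][C@H:9]1CF`.

Now the fork. The two ends of the diene can meet the two ends of the carbonyl group in two pairings. In the ortho pairing, C2-C9 forms and C1-O3 forms, and the two carbons bearing the substituents end up bonded to each other. In the meta pairing, C1-C9 forms and C2-O3 forms, and O3 stands between those two carbons. Each pairing then goes by two names, endo and exo, with the same two bonds made. That gives four paths and four products: `CS(=O)(=O)[C@H]1C=CCO[C@H]1CF` for endo ortho, `CS(=O)(=O)[C@@H]1C=CCO[C@H]1CF` for exo ortho, `CS(=O)(=O)[C@H]1C=CC[C@@H](CF)O1` for endo meta and `CS(=O)(=O)[C@@H]1C=CC[C@@H](CF)O1` for exo meta.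

Some questions go up beside them. How far have the new bonds come at each transition state? How high is each barrier? Can the calculation separate the four paths? What at the transition state goes with the barrier?

Take the bonds. Each transition state holds a ring of six reacting atoms. By bond order is meant the Wiberg bond order in the IAO basis, by charge the IAO charge, at B3LYP-D3(BJ)/def2-SVP. We begin with the ortho pairing. On average the two forming bonds stand at 42% of their change in bond order at the transition state of the endo ortho path, and on average the two forming bonds stand at 40% of their change in bond order at the transition state of the exo ortho path. Looking at the two bonds one by one, C1-O3 and C2-C9 are about equally far along at the transition state of the exo ortho path. Over in the meta pairing, on average the two forming bonds stand at 41% of their change in bond order at the transition state of the endo meta path, and on average the two forming bonds stand at 41% of their change in bond order at the transition state of the exo meta path. The two new bonds there can be told apart: at the transition state of the endo meta path, C2-O3 is less advanced than C1-C9, and at the transition state of the exo meta path, C1-C9 is further along than C2-O3. And where on the path do these saddle points stand? The transition state is central in all four paths.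

Now the heights. What follows is electronic energy at ωB97M-V/def2-TZVP on geometries from B3LYP-D3(BJ)/def2-SVP in the gas phase, with each barrier counted from the separated molecules, wherever nothing else is named. Starting with the ortho pairing, we have a 22.3 kcal/mol barrier in electronic energy above the separated molecules at ωB97M-V/def2-TZVP//B3LYP-D3(BJ)/def2-SVP in the gas phase on the endo ortho path. Its partner shows a 21.5 kcal/mol barrier in electronic energy above the separated molecules at ωB97M-V/def2-TZVP//B3LYP-D3(BJ)/def2-SVP in the gas phase on the exo ortho path. The meta pairing brings a 22.7 kcal/mol barrier in electronic energy above the separated molecules at ωB97M-V/def2-TZVP//B3LYP-D3(BJ)/def2-SVP in the gas phase on the endo meta path. The remaining path has a 24.5 kcal/mol barrier in electronic energy above the separated molecules at ωB97M-V/def2-TZVP//B3LYP-D3(BJ)/def2-SVP in the gas phase on the exo meta path.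

We set the ortho pair side by side: the barrier in electronic energy above the separated molecules at ωB97M-V/def2-TZVP//B3LYP-D3(BJ)/def2-SVP in the gas phase of the endo ortho path and that of the exo ortho path lie 0.8 kcal/mol apart, which counts as about the same. For that pair, the exo ortho path and the endo ortho path lie too close to name a winner. Across the pairings, the barrier in electronic energy above the separated molecules at ωB97M-V/def2-TZVP//B3LYP-D3(BJ)/def2-SVP in the gas phase on the exo ortho path, 21.5 kcal/mol, is lower than that on the endo meta path, 22.7 kcal/mol. Within the meta pairing, the barrier in electronic energy above the separated molecules at ωB97M-V/def2-TZVP//B3LYP-D3(BJ)/def2-SVP in the gas phase on the endo meta path, 22.7 kcal/mol, is lower than that on the exo meta path, 24.5 kcal/mol. The highest barrier in electronic energy above the separated molecules at ωB97M-V/def2-TZVP//B3LYP-D3(BJ)/def2-SVP in the gas phase in the series is 24.5 kcal/mol, on the exo meta path. Across the four paths we have a range of 3.0 kcal/mol between the lowest and the highest value of the barrier in electronic energy above the separated molecules at ωB97M-V/def2-TZVP//B3LYP-D3(BJ)/def2-SVP in the gas phase in the series. For the ring products, in rising order of the reaction energy in electronic energy between the separate, relaxed molecules of the two sides at ωB97M-V/def2-TZVP//B3LYP-D3(BJ)/def2-SVP in the gas phase: the exo meta path, -32.6 kcal/mol; the endo ortho path, -31.3 kcal/mol, and the exo ortho path, -31.2 kcal/mol, about the same; the endo meta path, -30.1 kcal/mol.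

Back to the transition states. Do the two new bonds keep pace with each other to the same degree in each pairing? In rising order of the synchronicity at the transition state: the endo meta path, 0.78, and the exo meta path, 0.78, about the same; the endo ortho path, 0.93, and the exo ortho path, 0.98, about the same. How is charge spread over the diene ends? The ortho pairing has -0.43 e on C2 at the transition state of the exo ortho path and -0.10 e on C1. The meta pairing has -0.27 e on C1 at the transition state of the exo meta path and -0.23 e on C2. And O3, the atom that enters the ring from the carbonyl group? In rising order of the charge on O3 at the transition state: the exo meta path, -0.48 e, and the endo meta path, -0.47 e, about the same; the endo ortho path, -0.43 e; the exo ortho path, -0.39 e. Does the charge on O3 at the transition state go along with the barrier? Among the four paths, in every pair that differs in both, the lower barrier in electronic energy above the separated molecules at ωB97M-V/def2-TZVP//B3LYP-D3(BJ)/def2-SVP in the gas phase goes with the less negative charge on O3 at the transition state; in one further pair the barrier differs though that charge does not.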